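What the forecaster had before it were the structures of the two sides, the bonds that change, the level and the medium, and it had no number of the calculation. The step as drawn is `CC(=O)c1cc[n:6]cc1.[CH2:8]1[O:5][O:7]1>>CC(=O)c1cc[n+:6]([O-:5])cc1.[CH2:8]=[O:7]`. As drawn, from left to right, this step is an oxidation of a pyridine at nitrogen to its N-oxide by a dioxirane. Partner A is `CC(=O)c1cc[n:6]cc1`, which bears N6, and partner B is `[CH2:8]1[O:5][O:7]1`, which bears O5, O7 and C8. The three-membered ring of partner B holds C8, O5 and O7, and the acetyl group of partner A stands on the ring carbon opposite N6. In the drawn products N6-O5 forms, O5-O7 breaks and O5-C8 breaks, while O7 stays on C8 as the oxygen of formaldehyde.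

From these structures the forecaster reasoned that a weak oxygen-oxygen bond would give way to a strong carbon-oxygen double bond. It judged the driving force to be large, and it concluded that the transition state should be early. The forecaster thought that the acetyl group would weaken N6 as a donor and add somewhat to the barrier. It reasoned that the unsubstituted ring should be an eager oxygen donor, which should offset that penalty. With an early transition state, the nitrogen lone pair should only begin to engage O5, so N6-O5 was expected to be long. O5-C8 was expected to be stretched by a small margin from a normal single bond, since its rupture should trail the oxygen-oxygen cleavage. The forecaster concluded with one figure for the barrier, one for each of these two bonds, and an early saddle point.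

The calculation locates a saddle point with a single imaginary frequency of 488i cm-1. Take the forming bond: the optimised structure has N6-O5 at 1.77 Å at the transition state, against N6-O5 at 1.27 Å at the product end of the path. The blind forecast of 2.00 Å for N6-O5 at the transition state came out 0.23 Å too long. On the carbon side of O5, the path starts from O5-C8 at 1.38 Å at the reactant end of the path and reaches O5-C8 at 1.46 Å at the transition state. The forecast of 1.45 Å for O5-C8 came out 0.01 Å too short, which counts as a hit. Between the ring oxygens, the structures show O5-O7 at 1.49 Å at the reactant end of the path and O5-O7 at 1.95 Å at the transition state.

Bond orders are Wiberg bond orders in the IAO basis and charges are IAO charges, at B3LYP-D3(BJ)/def2-SVP. How far have the bonds come at the saddle point? The structure there carries N6-O5 with a bond order of 0.51 at the transition state, O5-O7 with a bond order of 0.44 and O5-C8 with a bond order of 0.83. The remaining ring bond appears as O7-C8 with a bond order of 1.19. N6-O5 has covered 40% of the way to its product bond order. For the two bonds that break, O5-O7 has covered 56% of the way to its product bond order, and O5-C8 has covered 14% of the way to its product bond order. The three forming and breaking bonds have made 37% of their change in bond order on average. The blind forecast that the transition state would be early holds: the saddle point is early.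

The energy of the step comes next. The level is ωB97M-V/def2-TZVP//B3LYP-D3(BJ)/def2-SVP in the gas phase, the energies are given in electronic energy with zero-point energy and a barrier is counted from the separated molecules, unless something else is named. On the cost of deformation, the electronic distortion energy of partner B at B3LYP-D3(BJ)/def2-SVP in the gas phase, 33.0 kcal/mol, is larger than that of partner A, 1.5 kcal/mol. Opposite that cost stands an electronic interaction energy of -22.9 kcal/mol between the two distorted partners at the transition state at B3LYP-D3(BJ)/def2-SVP in the gas phase. The step as a whole has a reaction energy that comes to -30.0 kcal/mol in electronic energy with zero-point energy between the separate, relaxed molecules of the two sides at ωB97M-V/def2-TZVP//B3LYP-D3(BJ)/def2-SVP in the gas phase. For the climb to the saddle point, on the geometries optimised at B3LYP-D3(BJ)/def2-SVP, the saddle point's and those of the minima on both sides, the barrier in electronic energy with zero-point energy above the separated molecules in the gas phase comes to 11.4 kcal/mol at B3LYP-D3(BJ)/def2-SVP, 11.7 kcal/mol at B3LYP-D3(BJ)/def2-TZVP, 25.4 kcal/mol at M06-2X/6-31G(d), 17.7 kcal/mol at ωB97X-D/6-311+G(d,p) and 22.0 kcal/mol at ωB97M-V/def2-TZVP. The blind forecast of 12.0 kcal/mol for the barrier in electronic energy with zero-point energy above the separated molecules at ωB97M-V/def2-TZVP//B3LYP-D3(BJ)/def2-SVP in the gas phase came out 10.0 kcal/mol too low.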